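Take a look at the reaction as drawn: `COC(=O)[C:6]1=[C:3](c2ccccc2F)[CH2:8][S:1](=O)(=O)[CH2:9]1>>COC(=O)[C:6]([C:3](c1ccccc1F)=[CH2:8])=[CH2:9].O=[S:1]=O`. Which groups sit on the reacting atoms? C6 carries the ester group, a methyl ester joined through its carbonyl carbon. C3, the other carbon of the ring double bond, carries a phenyl ring with a fluorine on the carbon next to the point of attachment. C8 and C9 are methylene carbons, C8 bonded to C3 and C9 bonded to C6, and each of them is also bonded to the sulfur S1, which holds two oxygen atoms.

What ring do you have? Count S1, C8, C3, C6 and C9: five atoms, with the one carbon-carbon double bond between C3 and C6.

Now compare the two sides of the arrow. On the right you find `O=[S:1]=O`, sulfur dioxide: S1 has kept both oxygens and has no carbon neighbour left. Beside it stands `[CH2:9]=[C:6]([C:3](=[CH2:8])c1ccccc1F)C(=O)OC`, an open chain of four carbons running C8, C3, C6, C9.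

So what must happen to the bonds? C8-S1 breaks and C9-S1 breaks: two bonds break. Does any new bond form? None does, as the three carbon-carbon links of the chain are already there in the ring. What changes along the chain is their order. C8-C3 rises to a double bond, C6-C9 rises to a double bond, and C3-C6 drops to a single bond. You end with a diene: two double bonds joined through C3-C6, the ester group on C6, the fluorophenyl ring on C3, and a methylene end at C8 and at C9. One molecule gives two, and the ring opens in the same step.

How high is the barrier to this step?

Energies are electronic, at B3LYP-D3(BJ)/def2-SVP; the barrier is counted from the minimum at the reactant end of the path; each number in a solvent rests on single points at the gas-phase geometries and is set against the gas phase; 0.5 kcal/mol or less counts as about the same. For this step the calculation gives a barrier of 20.3 kcal/mol in the gas phase. For acetonitrile, the conductor-like model raises the barrier by 2.0 kcal/mol; SMD raises it by 2.1 kcal/mol. For toluene, the conductor-like model raises the barrier by 1.2 kcal/mol; SMD raises it by 1.4 kcal/mol. In the conductor-like model the barrier comes out 0.8 kcal/mol higher in acetonitrile than in toluene. Charges are IAO charges. The labelled atoms, as drawn, are S1 and the ring carbons C3, C6, C8 and C9: at them C8-S1 and C9-S1 break, C8-C3 and C6-C9 rise to double bonds, and C3-C6 drops to a single bond. The labelled atoms bear 0.70 e less charge, whatever its sign, at the transition state than at the reactant end of the path. In every 100 steps computed alike whose labelled atoms bear over 0.10 e less charge, signs aside, at the transition state, acetonitrile in the conductor-like model lowers the barrier in 31, raises it in 34 and leaves it about the same in 35: this step belongs to the 34 with the higher barrier; in SMD acetonitrile raises this step's barrier. With the geometries unchanged, a better level, ωB97M-V/def2-TZVP, gives this step a gas-phase barrier of 34.2 kcal/mol.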